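Which bonds have to be made and which broken, atom by atom, in `[CH3:3][OH:5].COC(C[C:4](C)=[O:8])OC>>[CH2:3]=[O:5].COC(C[C@@H:4](C)[OH:8])OC`?

As drawn, from left to right, this step is an uncatalysed transfer of two hydrogens from an alcohol to a carbonyl group.

Which hydrogen goes where? H3 passes from C3 to C4: H3-C3 breaks and H3-C4 forms. H5 passes from O5 to O8: O5-H5 breaks and H5-O8 forms.

What happens to the two carbon-oxygen bonds at the reacting centres? C3-O5 rises to a double bond, and C4-O8 drops to a single bond.

What sits at the reacting atoms? The alcohol is methanol, `[CH3:3][OH:5]`: C3 carries three hydrogens, H3 among them, and O5 carries H5. The carbonyl partner is the ketone `COC(C[C:4](C)=[O:8])OC`: C4 bears a methyl group and a methylene group, and that methylene group is joined to a carbon with two methoxy groups.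

What comes out? Methanol becomes formaldehyde, `[CH2:3]=[O:5]`. The ketone becomes the alcohol `COC(C[C@@H:4](C)[OH:8])OC`, in which C4 carries four different groups: the former H3, the hydroxyl group O8-H5, the methyl group and the methylene group. It is drawn as one of its two mirror forms.

A barrier is counted from the separated molecules; the geometries are those optimised in the gas phase, and a solvent model enters by single-point energies on them; the barriers told here are electronic energies, all at B3LYP-D3(BJ)/def2-SVP. From the gas phase to a conductor-like polarizable continuum model of toluene this step's barrier goes from 21.5 kcal/mol to 23.2 kcal/mol, and the shift is +1.7 kcal/mol. With 249 steps of this class counted, the median shift of the barrier is +1.4 kcal/mol; eight of ten lie between +1.0 kcal/mol and +1.7 kcal/mol; this step, itself counted, lies at the upper edge of that span. If a further step of this class is in question, the estimate of the barrier in the conductor-like model of toluene is the value in the gas phase plus 1.4 kcal/mol; that estimate has a margin of 0.4 kcal/mol (so far does the span reach from its median); what the margin covers is the shift's spread among the counted steps, not a model's error. Worked through for this step, 21.5 kcal/mol plus 1.4 kcal/mol equals 22.9 kcal/mol; computed in the conductor-like model of toluene, the barrier is 23.2 kcal/mol, so that 0.3 kcal/mol lies between the two, inside the margin; without the 1.4 kcal/mol of the rule the gap is 1.7 kcal/mol. This step's gas-phase barrier is better taken from ωB97M-V/def2-TZVP, which on the same geometries gives 31.6 kcal/mol.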